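What do the drawn structures alone say? The reactant `C[c:5]1o[c:7](N)[n:6][c:4]1O` is a five-membered ring holding one oxygen and one nitrogen. C5 bears a methyl group and is bonded to the ring oxygen and to C4. C4 bears a hydroxyl group and is bonded to N6. C7 bears an amino group and stands between the ring oxygen and N6. Every carbon of the ring thus carries a substituent, and both C5 and C7 are neighbours of the same oxygen.

In the product `C[C:5]12O[C:7]1(N)[N:6]=[C:4]2O` a bond runs across the ring. C7-C5 forms, so C5, C7 and the oxygen between them now close a three-membered ring, fused to a four-membered ring of C5, C4, N6 and C7. The other bonds are redrawn around it. C4-C5 drops to a single bond, C4-N6 rises to a double bond, and C7-N6 drops to a single bond. No bond breaks as drawn. At the saddle point the reacting atoms C5 and C7 form a ring of three atoms with the bridging oxygen.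

A sceptic has to ask, ahead of any energy, what kind of number is being quoted and from where it is counted. The convention is this: barriers are counted from the minimum at the reactant end of the path; unless something else is named they are given in electronic energy, in the gas phase, at B3LYP-D3(BJ)/def2-SVP. The saddle point and the minima on both sides of it were optimised at that level, and every other level enters as a single point on those structures.

How high is the climb at the geometry's own level, and where does the path end? The computed answer is a 77.1 kcal/mol barrier in electronic energy above the minimum at the reactant end of the path at B3LYP-D3(BJ)/def2-SVP in the gas phase. The far end of the path stands at a 66.3 kcal/mol reaction energy in electronic energy between the minima at the two ends of the path at B3LYP-D3(BJ)/def2-SVP in the gas phase.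

What belongs to the dispersion term? Taking it away leaves a 76.8 kcal/mol barrier in electronic energy above the minimum at the reactant end of the path at B3LYP/def2-SVP//B3LYP-D3(BJ)/def2-SVP in the gas phase. Put as a shift, at B3LYP-D3(BJ)/def2-SVP, in electronic energy, the D3(BJ) dispersion term moves the barrier, counted from the minimum at the reactant end of the path, by 0.2 kcal/mol, which counts as about the same. For the two ends of the path the same change leaves a 66.3 kcal/mol reaction energy in electronic energy between the minima at the two ends of the path at B3LYP/def2-SVP//B3LYP-D3(BJ)/def2-SVP in the gas phase.

How much does the number move at the next level? There the calculation finds a 74.3 kcal/mol barrier in electronic energy above the minimum at the reactant end of the path at M06-2X/def2-TZVP//B3LYP-D3(BJ)/def2-SVP in the gas phase. Against the starting level, in electronic energy in the gas phase, the change from B3LYP-D3(BJ)/def2-SVP to M06-2X/def2-TZVP//B3LYP-D3(BJ)/def2-SVP lowers the barrier, counted from the minimum at the reactant end of the path, by 2.8 kcal/mol. The product end comes with a 62.0 kcal/mol reaction energy in electronic energy between the minima at the two ends of the path at M06-2X/def2-TZVP//B3LYP-D3(BJ)/def2-SVP in the gas phase.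

One level remains, and the same questions apply to it. The single points yield a 73.0 kcal/mol barrier in electronic energy above the minimum at the reactant end of the path at ωB97M-V/def2-TZVP//B3LYP-D3(BJ)/def2-SVP in the gas phase. Between the minima they yield a 60.3 kcal/mol reaction energy in electronic energy between the minima at the two ends of the path at ωB97M-V/def2-TZVP//B3LYP-D3(BJ)/def2-SVP in the gas phase. As for the shift, in electronic energy in the gas phase, the change from B3LYP-D3(BJ)/def2-SVP to ωB97M-V/def2-TZVP//B3LYP-D3(BJ)/def2-SVP lowers the barrier, counted from the minimum at the reactant end of the path, by 4.1 kcal/mol.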